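In `C[N-:7][N+:5]#[C:6]c1ccc([N+](=O)[O-])cc1.C[C:3]#[CH:8]>>C[n:7]1[n:5][c:6](-c2ccc([N+](=O)[O-])cc2)[cH:8][c:3]1C` the bonds to be made are C6-C8 and N7-C3, and the two triple bonds C6-N5 and C8-C3 are the ones that have to give.

The step drawn here, read from left to right, is a 1,3-dipolar cycloaddition of a nitrile imine to an alkyne.

In the nitrile imine, C6 is triple-bonded to N5 and carries a benzene ring with a nitro group at the para position. N5 bears the formal plus charge and is bonded to N7, which bears the formal minus charge and a methyl group. The alkyne is propyne: C3 carries a methyl group and C8 carries a hydrogen, and the two ends of the triple bond are therefore different.

The drawing joins the aryl-bearing carbon C6 to the hydrogen-bearing end C8, and the methyl-bearing nitrogen N7 to the methyl-bearing end C3. The opposite pairing, C6 to C3 and N7 to C8, gives a different product, and that is not the one drawn here.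

The product is a pyrazole, a five-membered ring running N7, N5, C6, C8, C3 and back to N7, and the formal charges on N5 and N7 are gone from it. C6-N5 and C8-C3 are drawn there as ring bonds. The aryl group stands on C6, the hydrogen on C8, and the two methyl groups on the neighbouring ring atoms N7 and C3.

As its zero a barrier has the separated molecules; barriers are told in electronic energy, at B3LYP-D3(BJ)/def2-SVP; the geometries are those optimised in the gas phase, and a solvent model enters by single-point energies on them. The barrier of this step is 4.4 kcal/mol in the gas phase, 5.6 kcal/mol in a conductor-like polarizable continuum model of toluene, a shift of +1.2 kcal/mol with the change of medium. Taking the 341 counted steps of the class together, the median shift of the barrier is +1.2 kcal/mol; eight of ten lie between +0.8 kcal/mol and +1.7 kcal/mol; this step belongs to those counted and lies within that span. Where a further step of this class comes in, to get the barrier in the conductor-like model of toluene, add 1.2 kcal/mol to the one in the gas phase, the margin being 0.5 kcal/mol (so far does the span reach from its median); no error of a continuum model is in that margin, only the spread of the shift. For the step at hand, 4.4 kcal/mol plus 1.2 kcal/mol gives 5.6 kcal/mol, the very value computed in the conductor-like model of toluene, to the tenth; with nothing added the gap would be 1.2 kcal/mol.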